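Which bonds change in `COC(=O)C[C:3]1=[CH:9][CH:4]=[CH:2][CH2:8][S:7](=O)(=O)[CH2:10]1>>COC(=O)C[C:3](/[CH:9]=[CH:4]\[CH:2]=[CH2:8])=[CH2:10].O=[S:7]=O`, and how high is the barrier of this step?

Start with the bonds: C8-S7 and C10-S7 have to break, C8-C2, C4-C9 and C3-C10 each rise to a double bond, and C2-C4 and C9-C3 each drop to a single bond. The step drawn here, read from left to right, is a cheletropic loss of sulfur dioxide from a 2,7-dihydrothiepine 1,1-dioxide to a hexa-1,3,5-triene whose middle double bond is cis along the chain. The reactant is a seven-membered ring of six carbons and one sulfur, read round as C3, C9, C4, C2, C8, S7 and C10. S7 carries two oxygens, each doubly bonded, and its two ring neighbours, C8 and C10, are methylene carbons. C3 and C9 share one ring double bond, C4 and C2 the other. C9, C4 and C2 each carry one hydrogen, and C3 bears the side chain, a methylene group joined to a methyl ester. Once both bonds to S7 are broken, the ring is open: S7 leaves with its two oxygens as sulfur dioxide, and C8 and C10 now stand as the two methylene ends of a six-carbon chain.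

Gas phase, electronic energies, barriers from the reactant at its lowest located minimum; the geometries come from B3LYP-D3(BJ)/def2-SVP. Between M06-2X/def2-TZVP and ωB97M-V/def2-TZVP this step's barrier moves by +2.6 kcal/mol: from 34.4 kcal/mol to 37.0 kcal/mol. Computed alike, 137 steps of its class show a median move of +2.7 kcal/mol; between +2.5 kcal/mol and +3.0 kcal/mol fall eight of ten moves: this step lies inside that span. For a next step of this class computed alike, add the class's median to its barrier at M06-2X/def2-TZVP and allow 0.3 kcal/mol either way for the barrier at ωB97M-V/def2-TZVP: in the class itself that held for eight of ten or more of the steps. Taken as it is, this step's barrier at M06-2X/def2-TZVP misses the one at ωB97M-V/def2-TZVP by 2.6 kcal/mol; the median puts the sum at 37.1 kcal/mol, a distance of 0.1 kcal/mol: within the allowance. The 137 steps counted include this step.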